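Let us start with what the forecaster had on the board and what it lacked. It had the two drawn structures, the list of bonds that change, the method and the question. It had none of the energies, lengths or bond orders. For our own bookkeeping, partner A is `[H]/N=[C:1](/C)[NH2:5]`, which bears C1 and N5, and partner B is `N/[CH:3]=[CH:8]\O`, which bears C3 and C8. The whole step reads `[H]/N=[C:1](/C)[NH2:5].N/[CH:3]=[CH:8]\O>>[H]/N=[C:1](/C)[C@H:3](N)[C@H:8](O)[NH2:5]`. As drawn, C1-C3 forms, N5-C8 forms and C1-N5 breaks, and the double bond C8-C3 drops to a single bond. The amino group N5 leaves C1 and ends on C8, the carbon that bears the hydroxyl group. The four reacting atoms close a ring of four atoms at the saddle point.

Now the reasoning from the structures alone. The forecaster reasoned that a four-membered closure of this kind is costly because the orbitals cannot all overlap at once. It expected the favourable polarity of the partners to soften that cost without removing it. The forecaster pictured C3 as the nucleophilic end, mistakenly taking it to be pushed by its amino group, which in fact pushes electron density to the far carbon C8, and it pictured C1 as the electrophilic site. From there it expected C1-C3 to develop ahead of the rest. The bond C1-N5 should then be clearly stretched though still present, and N5-C8 should still be long. The forecaster thought the nitrogen would leave C1 before it arrives at C8. On the balance of what is given up and what is made, the forecaster judged the thermodynamics to be roughly even, so that the saddle point should sit in the middle of the path.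

We turn to the optimised saddle point, and we take the geometry before anything else. It carries a single imaginary frequency of 433i cm-1. For the bond that the nitrogen makes, the structure has N5-C8 measuring 2.02 Å at the transition state, and the same bond ends as N5-C8 measuring 1.43 Å at the product end of the path. The blind forecast of 2.15 Å for N5-C8 at the transition state was 0.13 Å too long, which counts as a hit. The bond that the nitrogen gives up starts as C1-N5 measuring 1.38 Å at the reactant end of the path, and at the saddle point we find C1-N5 measuring 1.54 Å at the transition state. On that distance, the forecast of 1.95 Å for C1-N5 was 0.41 Å too long.

How far along are the bonds? A word on definitions: bond orders are Wiberg bond orders in the IAO basis and charges are IAO charges, at B3LYP-D3(BJ)/def2-SVP. By that count, C1-C3 stands at 69% of its change in bond order at the transition state, while N5-C8 stands at 37% of its change in bond order. C1-N5 stands at 27% of its change in bond order. By these bond orders, the guess that the nitrogen would leave C1 before it arrives at C8 does not hold. Over all of them, on average the three forming and breaking bonds stand at 44% of their change in bond order. As to where that puts the saddle point, the blind forecast that the transition state would be central holds: this is a central transition state.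

What remains is the height of the climb. Our convention: unless something else is named, an energy here is an electronic energy at M06-2X/def2-TZVP on geometries from B3LYP-D3(BJ)/def2-SVP in the gas phase, and a barrier is counted from the complex of the two partners. The calculation gives a 59.1 kcal/mol barrier in electronic energy above the complex of the two partners at M06-2X/def2-TZVP//B3LYP-D3(BJ)/def2-SVP in the gas phase. The blind forecast of 40.0 kcal/mol for the barrier in electronic energy above the complex of the two partners at M06-2X/def2-TZVP//B3LYP-D3(BJ)/def2-SVP in the gas phase was 19.1 kcal/mol too low.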